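`C[C:3]#[N+:5][S-:9].[CH2:7]=[CH2:8]>>C[C:3]1=[N:5][S:9][CH2:8][CH2:7]1`

`[CH:3]#[N+:5][S-:9].[CH2:7]=[CH2:8]>>[CH:3]1=[N:5][S:9][CH2:8][CH2:7]1`

Read from left to right, both reactions drawn here are of one class: each is a 1,3-dipolar cycloaddition of a nitrile sulfide to an alkene.

The one change between the two structures is the group on C3: the methyl member carries a methyl group on that carbon, and the hydrogen member carries a hydrogen atom. This group sits directly on a reacting atom, and C3 takes up a new bond. In each member the nitrile sulfide is a chain of C3, N5 and S9, drawn with a triple bond between C3 and N5, a positive charge on N5 and a negative charge on S9. The partner in both reactions is ethene, with the methylene ends C7 and C8. Two bonds form, C3-C7 and S9-C8, and none breaks outright. C7-C8 drops to a single bond, and C3-N5 is drawn double in the product. Each product is a five-membered ring of three carbons, one nitrogen and one sulfur, and the group of each member stays on the carbon of the ring's carbon-nitrogen double bond.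

Two barriers that lie 1.0 kcal/mol or less apart count as too close to call; a barrier means, for both members, the height above the separated molecules; the geometries come from B3LYP-D3(BJ)/def2-SVP for both levels; all barriers here are electronic energies in the gas phase.

At B3LYP/def2-SVP, the methyl member has a barrier of 9.9 kcal/mol and the hydrogen member one of 8.2 kcal/mol; between the two lies a gap of 1.7 kcal/mol, the hydrogen member being the lower.

The barriers at B3LYP-D3(BJ)/def2-SVP are 4.2 kcal/mol for the methyl member and 3.4 kcal/mol for the hydrogen member; at 0.8 kcal/mol apart the two are too close to call.

Set against B3LYP/def2-SVP, B3LYP-D3(BJ)/def2-SVP moves the methyl member's barrier by -5.7 kcal/mol and the hydrogen member's by -4.8 kcal/mol; the gap between the two, counted as the hydrogen member's barrier less the methyl member's, changes from -1.7 kcal/mol to -0.8 kcal/mol, by 0.9 kcal/mol.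

Over 522 counted pairs, made of 364 reactions of this class, a barrier's move has a median size of 9.3 kcal/mol, a gap's move one of 0.6 kcal/mol, and eight of ten gaps move by no more than 1.8 kcal/mol; counted over the 317 pairs whose gap is called at B3LYP/def2-SVP: the same order at B3LYP-D3(BJ)/def2-SVP in 227, the other order in 8, too close to call in 82; this pair is among those counted.

With a further pair of the class in view, the gap at B3LYP-D3(BJ)/def2-SVP is usually found within 1.8 kcal/mol of the gap at B3LYP/def2-SVP; a single barrier is another matter: its median move, 9.3 kcal/mol, is at least twice the gap's, 0.6 kcal/mol; none of these numbers says how accurate either level is.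

The gap of this pair moves by 0.9 kcal/mol, which lies within the 1.8 kcal/mol that covers eight cases of ten; the pair's order, called at B3LYP/def2-SVP, comes too close to call at B3LYP-D3(BJ)/def2-SVP.

How often such an estimate holds was counted on some computed cases of the class; for further cases it may hold less often.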